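I start at the reactant end. The step as drawn is `COC[NH2+:9][BH3-:4].CCC[N:3]=[CH2:5]>>COC[NH:9][BH2:4].CCC[NH:3][CH3:5]`. As drawn, from left to right, this step is a transfer of two hydrogens from an amine borane to an imine.

I read the left molecule first. N9 carries a methoxymethyl group, B4, H9 and one other hydrogen, and it bears a formal plus charge. B4 carries H4 and two other hydrogens, and it bears a formal minus charge. The two charged atoms are bonded to each other. Now the other molecule. N3 carries a propyl group and is double-bonded to C5. C5 is a methylene end.

Next I compare the two sides. On the right, the former H9 is bonded to N3 and the former H4 is bonded to C5. So two bonds form, H9-N3 and H4-C5. Two bonds break, H9-N9 and B4-H4. C5-N3 drops to a single bond. N3 now holds the propyl group, the former H9 and C5, and C5 has become a methyl group. N9 keeps B4, and B4 keeps its two other hydrogens. I note the pairing: H9 goes from N9 to N3, and H4 goes from B4 to C5.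

That settles what the drawing can tell me. For the rest I need the calculation. Unless something else is named, an energy here is an electronic energy at B3LYP-D3(BJ)/def2-SVP in the gas phase and a barrier is counted from the complex of the two partners. Also, by bond order is meant the Wiberg bond order in the IAO basis.

I fix on H9 and H4 and on the four bonds that hold them. In the calculation, the point at 26% of the stretch of the path in which the bonds change has an electronic energy at B3LYP-D3(BJ)/def2-SVP in the gas phase of 13.4 kcal/mol above the complex of the two partners, with 1.56 Å for H9-N3 (bond order 0.19), 1.74 Å for H4-C5 (0.15), 1.08 Å for H9-N9 (0.70), 1.25 Å for B4-H4 (0.80).

Where does the transition state lie? 41% of the stretch of the path in which the bonds change lies before the transition state.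

How high is it? The climb comes out as a 17.1 kcal/mol barrier above the complex of the two partners, in electronic energy at B3LYP-D3(BJ)/def2-SVP in the gas phase. Beside that stands a 22.4 kcal/mol barrier above the complex of the two partners, in electronic energy at ωB97M-V/def2-TZVP//B3LYP-D3(BJ)/def2-SVP in the gas phase.

How far have the four forming and breaking bonds come at that point? At the transition state the four forming and breaking bonds stand, on average, at 38% of their change in bond order; under 40% counts as early and over 60% as late, so it is early; the per cent of the stretch measures something else, the place on the way.

I commit to that and go on. Next I look at H9-N3 and B4-H4. In the computed path, the point at 50% of the stretch of the path in which the bonds change has an electronic energy at B3LYP-D3(BJ)/def2-SVP in the gas phase of 11.8 kcal/mol above the complex of the two partners, with 1.14 Å for H9-N3 (bond order 0.63), 1.38 Å for H4-C5 (0.53), 1.45 Å for H9-N9 (0.27), 1.46 Å for B4-H4 (0.41).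

The path goes on beyond the point at 50% of that stretch: the energy there is still 35.5 kcal/mol above the minimum at the product end of the path. The calculation finds a -23.7 kcal/mol reaction energy between the minima at the two ends of the path, in electronic energy at B3LYP-D3(BJ)/def2-SVP in the gas phase.

Do H9-N3 and H4-C5 change together, or one after the other? Along the path H9-N3 and H4-C5 change together. Along the path the bonds change in one stage.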